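Two bonds have to form in `[CH:6]#[N+:1][CH2-:7].CC(C)[C:4]#[CH:3]>>CC(C)[C:4]1=[CH:3][CH:6]=[N:1][CH2:7]1`: C6-C3 and C7-C4, and none has to break. As drawn, from left to right, this step is a 1,3-dipolar cycloaddition of a nitrile ylide to an alkyne. Partner A is `[CH:6]#[N+:1][CH2-:7]`, which bears N1, C6 and C7, and partner B is `[CH:3]#[C:4]C(C)C`, which bears C3 and C4.

Let us walk round the two partners on the board. In partner A, N1 carries a formal positive charge and C7 a formal negative charge; C6 is a terminal carbon with one hydrogen, and C7 is a methylene end with two. In partner B, C3 is the terminal alkyne carbon with its one hydrogen, and C4 bears the isopropyl group. The drawing pairs C6 with C3 and C7 with C4. The isopropyl group stays on C4, the carbon that meets the methylene end. The product is a neutral five-membered ring. C3-C4 and N1-C6 are each drawn triple on the left and double on the right.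

That leaves us with open questions. Do the two new bonds grow in one event, or does one of them come well before the other? Does the isopropyl group on C4 hold back C7-C4? Which partner gives electrons to the other, and what does it cost to bend each of them into shape?

Let us go to the saddle point and look at the distances. The optimised structure has 2.44 Å for C6-C3 and 2.46 Å for C7-C4 at the transition state. The finished ring has a C6-C3 distance of 1.47 Å at the product end of the path and a C7-C4 distance of 1.51 Å.

We turn to bond orders, and here charges are IAO charges and bond orders are Wiberg bond orders in the IAO basis, at B3LYP-D3(BJ)/def2-SVP. How far has each new bond come? C6-C3 has made 20% of its change in bond order at the transition state, and C7-C4 has made 21% of its change in bond order. Does one of them run ahead? At the transition state, C7-C4 and C6-C3 are about equally far along, and the structure has a synchronicity of 0.96 at the transition state. Of the bonds already in place, we note C3-C4 with a bond order of 2.64 at the transition state and N1-C7 with a bond order of 1.47. Along the path C7-C4 and C6-C3 change together, and along the path the bonds change in one stage. Where does the saddle point lie between the two ends? This is an early transition state.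

Which way does charge go? Partner A has given up 0.08 e of charge at the transition state, and partner B has taken up 0.08 e of charge at the transition state.

Next comes the height. Unless something else is named, barriers are counted from the complex of the two partners and given in free energy (low modes after Grimme, 1 M), in the gas phase, at ωB97M-V/def2-TZVP//B3LYP-D3(BJ)/def2-SVP. How high is the step? The calculation gives a 16.2 kcal/mol barrier at ωB97M-V/def2-TZVP//B3LYP-D3(BJ)/def2-SVP in the gas phase, in free energy (low modes after Grimme, 1 M), above the complex of the two partners.

What does the bending cost? The electronic distortion energy of partner A at B3LYP-D3(BJ)/def2-SVP in the gas phase, 10.7 kcal/mol, is larger than that of partner B, 7.5 kcal/mol. Against these costs stands an electronic interaction energy of -10.0 kcal/mol between the two distorted partners at the transition state at B3LYP-D3(BJ)/def2-SVP in the gas phase.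

Where does the step end? The computed balance of the whole step is a -82.7 kcal/mol reaction energy at ωB97M-V/def2-TZVP//B3LYP-D3(BJ)/def2-SVP in the gas phase, in free energy (low modes after Grimme, 1 M), between the minima at the two ends of the path.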